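Start at the reactant end of the path, where the ring is closed, and read the step as drawn: `N#C[C:3]1(C#N)[CH2:1][N:9]1c1ccc(-c2ccccc2F)cc1>>N#C[C-:3](C#N)[N+:9](c1ccc(-c2ccccc2F)cc1)=[CH2:1]`. The step drawn here, read from left to right, is a ring opening of an aziridine to an azomethine ylide.

Let us go through those two structures together, atom by atom. The molecule on the left holds a three-membered ring. Its members are the carbon C3, the methylene carbon C1 and the nitrogen N9. C3 carries two cyano groups. N9 carries a phenyl ring, which in turn bears a second phenyl ring with a fluorine on it. What about the right-hand side? There the ring is gone. Which atoms bear the formal charges? C3 has the negative one and keeps both cyano groups, while N9 has the positive one and keeps its aryl substituent. C3 and N9 are bonded to each other on both sides of the arrow, and C1 carries two hydrogens on both sides as well. Count the atoms and you will see that the two sides hold the same set: nothing joins and nothing leaves, and one molecule simply turns into another.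

So which bonds change? You can name them from the drawing. C3-C1 breaks. N9-C1 rises to a double bond. Everything else, the fluorinated ring included, is drawn the same on both sides.

The drawing gives you the two ends and leaves the journey between them open, so write down what you want to know. How high is the pass between the two ends? Where along the path does its top lie? And in how many stages do the bonds change? For answers you need numbers, and numbers need conventions. Unless something else is named, an energy here is an electronic energy at B3LYP-D3(BJ)/def2-SVP in the gas phase, and a barrier is counted from the minimum at the reactant end of the path. Bond orders are Wiberg bond orders in the IAO basis and charges are IAO charges.

Now walk along the path, and keep your eye on the bond that breaks, C3-C1. Take a look at that pair of atoms on the climb. 26% into the stretch of the path in which the bonds change, the electronic energy at B3LYP-D3(BJ)/def2-SVP in the gas phase stands at 15.9 kcal/mol above the minimum at the reactant end of the path; C3-C1 is 1.75 Å long (bond order 0.78).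

What do you look at next? The top of the pass. The transition state comes at 64% of the stretch of the path in which the bonds change. And the two atoms up there, how far apart do they stand? 64% into the stretch of the path in which the bonds change, the electronic energy at B3LYP-D3(BJ)/def2-SVP in the gas phase stands at 24.3 kcal/mol above the minimum at the reactant end of the path; C3-C1 is 2.00 Å long (bond order 0.51). How high is that top? The path carries a barrier in electronic energy above the minimum at the reactant end of the path at B3LYP-D3(BJ)/def2-SVP in the gas phase that comes to 24.3 kcal/mol. Beside that barrier stands a barrier in electronic energy above the minimum at the reactant end of the path at ωB97M-V/def2-TZVP//B3LYP-D3(BJ)/def2-SVP in the gas phase that comes to 32.4 kcal/mol.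

Where along the stretch does C3-C1 pass its midpoint? C3-C1 is half changed at 58% of the stretch of the path in which the bonds change. How do you class the top, then? Judged by how far the bond changes have come, the transition state is central. And the question on stages? Along the path the bonds change in one stage.

Now cross over the top and stay with the same two atoms, C3 and C1. 76% into the stretch of the path in which the bonds change, the electronic energy at B3LYP-D3(BJ)/def2-SVP in the gas phase stands at 23.6 kcal/mol above the minimum at the reactant end of the path; C3-C1 is 2.08 Å long (bond order 0.41). At 76% of that stretch the path is not yet at its end: the energy there lies 24.9 kcal/mol above the minimum at the product end of the path. The calculation finds a reaction energy of -1.3 kcal/mol in electronic energy between the minima at the two ends of the path at B3LYP-D3(BJ)/def2-SVP in the gas phase. B3LYP-D3(BJ)/def2-SVP puts this step's reaction energy too low: on the same geometries ωB97M-V/def2-TZVP gives +6.8 kcal/mol. In electronic energy the step is therefore uphill, not downhill.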